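Student: How does this azide join this alkene, and how high is the climb on the way?

Tutor: Let us start at the reactant end of the path and simply read the two molecules as drawn. The azide is `CC[N:6]=[N+:1]=[N-:3]`: an ethyl group sits on N6, and a chain of three nitrogens runs N6, N1, N3, with a formal plus charge on N1 and a formal minus charge on N3. The alkene is `C[C:5](C=O)=[CH2:7]`: C5 carries a methyl group and an aldehyde group, and a double bond joins it to the methylene end, C7. Written as one line, the change is `CC[N:6]=[N+:1]=[N-:3].C[C:5](C=O)=[CH2:7]>>CC[N:6]1[N:1]=[N:3][C@@:5](C)(C=O)[CH2:7]1`. As drawn, from left to right, this step is a 1,3-dipolar cycloaddition of an azide to an alkene.

Now compare the two sides of that line. On the right, N6 is bonded to C7 and N3 is bonded to C5, so a ring of five atoms has closed: N6, N1, N3, C5 and C7. Two bonds form, N6-C7 and N3-C5. N6-N1 drops to a single bond. C7-C5 drops to a single bond. The ethyl group stays on N6, and the methyl and aldehyde groups stay on C5.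

Those are the structures. What is open is what the energy does between them, and for that we turn to the calculation. What follows is electronic energy at B3LYP-D3(BJ)/def2-SVP in the gas phase, with each barrier counted from the complex of the two partners, wherever nothing else is named. For the bonds, the charges are IAO charges and the bond orders are of Wiberg's kind, in the IAO basis. The path has a single stage.

Take the path one point at a time. Keep your eye on two pairs of atoms, N6 with C7 and N3 with C5. The point at 27% of the stretch of the path in which the bonds change has an electronic energy at B3LYP-D3(BJ)/def2-SVP in the gas phase of 12.9 kcal/mol above the complex of the two partners, with 2.17 Å for N6-C7 (bond order 0.24), 2.47 Å for N3-C5 (0.13).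

Where does the transition state lie? The transition state is reached at 41% of the stretch of the path in which the bonds change.

How high does that saddle point stand? The calculation gives a barrier of 14.8 kcal/mol in electronic energy above the complex of the two partners at B3LYP-D3(BJ)/def2-SVP in the gas phase, and beside it stands a barrier of 18.6 kcal/mol in electronic energy above the complex of the two partners at ωB97M-V/def2-TZVP//B3LYP-D3(BJ)/def2-SVP in the gas phase.

How far have the bond changes come by then? Judged by how far the bond changes have come at the transition state, 35% on average (under 40% early, over 60% late), the transition state is early; the per cent of the stretch says where it lies on the way, which is another measure.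

At the transition state the reacting atoms form a ring of five atoms, and the shape is s-cis: the oxygen of the carbonyl group on C5 stands on the same side of its bond to C5 as the double bond C7-C5.

Now go on beyond the saddle point, and look again at N6 with C7 and N3 with C5. The point at 76% of the stretch of the path in which the bonds change has an electronic energy at B3LYP-D3(BJ)/def2-SVP in the gas phase of 1.9 kcal/mol below the complex of the two partners, with 1.57 Å for N6-C7 (bond order 0.87), 1.97 Å for N3-C5 (0.63).

The point at 76% of that stretch is not the path's end: its energy stands 18.3 kcal/mol above the minimum at the product end of the path. For the step as drawn, the calculation finds a -20.2 kcal/mol reaction energy in electronic energy between the minima at the two ends of the path at B3LYP-D3(BJ)/def2-SVP in the gas phase.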